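`N#CC[C:3](CC#N)=[S+:5][O-:4].CC[C:9]#[C:7]C`

C3-C7 and O4-C9 are the two bonds to be made in `N#CC[C:3](CC#N)=[S+:5][O-:4].CC[C:9]#[C:7]C>>CC[C:9]1=[C:7](C)[C:3](CC#N)(CC#N)[S:5][O:4]1`. No bond is drawn as breaking outright, but C3-S5 drops to a single bond, and C7-C9, a triple bond on the left, stands as a double bond on the right. S5 and O4 carry opposite formal charges in the reactant and none in the product, where C3, C7, C9, O4 and S5 make up a ring of five atoms. C3 keeps its two cyanomethyl groups throughout.

The step drawn here, read from left to right, is a 1,3-dipolar cycloaddition of a sulfine (a thiocarbonyl oxide) to an alkyne.

The saddle point of this step and the minima on both sides were optimised at B3LYP-D3(BJ)/def2-SVP, and every other level here is a single point on those geometries. How high is the barrier at each level? What does each level give for the whole step? How far does each stand from the level of the geometries?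

The level is B3LYP-D3(BJ)/def2-SVP in the gas phase and the energies are given in electronic energy, unless something else is named; a barrier is counted from the separated molecules. The starting figure for this step is an 11.2 kcal/mol barrier in electronic energy above the separated molecules at B3LYP-D3(BJ)/def2-SVP in the gas phase.

What comes of changing the functional while the basis set stays in place? That single point gives an 11.3 kcal/mol barrier in electronic energy above the separated molecules at PBE0-D3(BJ)/def2-SVP//B3LYP-D3(BJ)/def2-SVP in the gas phase.

Next comes a pair of levels with one functional and two basis sets. One member of the pair returns a 15.9 kcal/mol barrier in electronic energy above the separated molecules at M06-2X/6-311+G(d,p)//B3LYP-D3(BJ)/def2-SVP in the gas phase. The other returns a 22.1 kcal/mol barrier in electronic energy above the separated molecules at M06-2X/def2-TZVP//B3LYP-D3(BJ)/def2-SVP in the gas phase.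

Two further functionals share that last basis set. The calculation arrives at a 24.5 kcal/mol barrier in electronic energy above the separated molecules at ωB97X-D/def2-TZVP//B3LYP-D3(BJ)/def2-SVP in the gas phase. Its neighbour comes out with a 21.4 kcal/mol barrier in electronic energy above the separated molecules at ωB97M-V/def2-TZVP//B3LYP-D3(BJ)/def2-SVP in the gas phase.

Now the whole step, from the two reactants to the ring. The starting level has a reaction energy in electronic energy between the separate, relaxed molecules of the two sides at B3LYP-D3(BJ)/def2-SVP in the gas phase that comes to -63.6 kcal/mol. The single point on the same basis set has a reaction energy in electronic energy between the separate, relaxed molecules of the two sides at PBE0-D3(BJ)/def2-SVP//B3LYP-D3(BJ)/def2-SVP in the gas phase that comes to -70.5 kcal/mol. The pair with one functional has a reaction energy in electronic energy between the separate, relaxed molecules of the two sides at M06-2X/6-311+G(d,p)//B3LYP-D3(BJ)/def2-SVP in the gas phase that comes to -63.2 kcal/mol, and then a reaction energy in electronic energy between the separate, relaxed molecules of the two sides at M06-2X/def2-TZVP//B3LYP-D3(BJ)/def2-SVP in the gas phase that comes to -52.3 kcal/mol. The remaining two levels have a reaction energy in electronic energy between the separate, relaxed molecules of the two sides at ωB97X-D/def2-TZVP//B3LYP-D3(BJ)/def2-SVP in the gas phase that comes to -50.4 kcal/mol, and then a reaction energy in electronic energy between the separate, relaxed molecules of the two sides at ωB97M-V/def2-TZVP//B3LYP-D3(BJ)/def2-SVP in the gas phase that comes to -53.4 kcal/mol.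

What separates each barrier from the starting figure? Taking the levels in the same sequence, going from B3LYP-D3(BJ)/def2-SVP to PBE0-D3(BJ)/def2-SVP//B3LYP-D3(BJ)/def2-SVP, in electronic energy in the gas phase, moves the barrier, counted from the separated molecules, by 0.1 kcal/mol, which counts as about the same. For the pair, going from B3LYP-D3(BJ)/def2-SVP to M06-2X/6-311+G(d,p)//B3LYP-D3(BJ)/def2-SVP, in electronic energy in the gas phase, raises the barrier, counted from the separated molecules, by 4.7 kcal/mol. Its second member is next: going from B3LYP-D3(BJ)/def2-SVP to M06-2X/def2-TZVP//B3LYP-D3(BJ)/def2-SVP, in electronic energy in the gas phase, raises the barrier, counted from the separated molecules, by 10.9 kcal/mol. Of the remaining two, going from B3LYP-D3(BJ)/def2-SVP to ωB97X-D/def2-TZVP//B3LYP-D3(BJ)/def2-SVP, in electronic energy in the gas phase, raises the barrier, counted from the separated molecules, by 13.2 kcal/mol. Finally, going from B3LYP-D3(BJ)/def2-SVP to ωB97M-V/def2-TZVP//B3LYP-D3(BJ)/def2-SVP, in electronic energy in the gas phase, raises the barrier, counted from the separated molecules, by 10.2 kcal/mol.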